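A: Start with `C/[CH:7]=[CH:4]/COC/[CH:8]=[CH:5]/[CH:3]=[CH2:9]`. One chain holds a diene, C9, C3, C5 and C8, and an alkene, C7 and C4. C7 bears a methyl group. C4 and C8 each carry a methylene group, and those two methylene groups are joined through the ether oxygen.
B: Then the partners are tied. Which bonds change?
A: C9-C7 forms and C8-C4 forms. C3-C5 rises to a double bond. C9-C3 drops to a single bond, C5-C8 drops to a single bond, and C7-C4 drops to a single bond. The result is `C[C@H:7]1[CH2:9][CH:3]=[CH:5][C@H:8]2COC[C@@H:4]21`, a six-membered carbocycle fused to a five-membered ether ring. The shape of the transition state is trans.
B: How high is the barrier, and in which kind of energy, from which starting point?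
A: The convention comes before any value: barriers are counted from the reactant at its lowest located minimum; unless something else is named they are given in electronic energy, in the gas phase, at ωB97M-V/def2-TZVP//B3LYP-D3(BJ)/def2-SVP.
B: And the bare value?
A: The calculation finds a barrier of 29.7 kcal/mol in electronic energy above the reactant at its lowest located minimum at ωB97M-V/def2-TZVP//B3LYP-D3(BJ)/def2-SVP in the gas phase.
B: What does zero-point energy do to it?
A: On that correction, going from electronic energy to electronic energy with zero-point energy at B3LYP-D3(BJ)/def2-SVP in the gas phase moves the barrier, counted from the reactant at its lowest located minimum, by 1.0 kcal/mol, which counts as about the same.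
B: Enthalpy?
A: There, going from electronic energy to enthalpy at B3LYP-D3(BJ)/def2-SVP in the gas phase moves the barrier, counted from the reactant at its lowest located minimum, by 0.4 kcal/mol, which counts as about the same.
B: Then the free energy, with every mode harmonic.
A: For that kind the saddle point has a barrier of 33.8 kcal/mol in free energy (harmonic, 1 atm) above the reactant at its lowest located minimum at ωB97M-V/def2-TZVP//B3LYP-D3(BJ)/def2-SVP in the gas phase.
B: How are the low modes handled otherwise?
A: With the other treatment, going from electronic energy to free energy (low modes after Grimme, 1 atm) at B3LYP-D3(BJ)/def2-SVP in the gas phase raises the barrier, counted from the reactant at its lowest located minimum, by 3.2 kcal/mol.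
B: Is the lowest minimum the place where the path itself begins?
A: The path ends at a minimum of its own, and from it the computed climb is a barrier of 24.9 kcal/mol in electronic energy above the minimum at the reactant end of the path at ωB97M-V/def2-TZVP//B3LYP-D3(BJ)/def2-SVP in the gas phase.
B: Last, the standard state. For dissolved species the reference is unit molar concentration, while a gas is referred to unit pressure.
A: In the molar state this step shows a barrier of 32.9 kcal/mol in free energy (low modes after Grimme, 1 M) above the reactant at its lowest located minimum at ωB97M-V/def2-TZVP//B3LYP-D3(BJ)/def2-SVP in the gas phase.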